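`O=C1NCCC21CCN(CC2)c1c(c[n:6]cc1-c1c(C=O)scc1)Cl.C[CH2:4][Br:7]`

N6-C4 to make, C4-Br7 to break, in `O=C1NCCC21CCN(CC2)c1c(c[n:6]cc1-c1c(C=O)scc1)Cl.C[CH2:4][Br:7]>>[CH2:4](C)[n+:6]1cc(c(N2CCC3(CC2)CCNC3=O)c(-c2ccsc2C=O)c1)Cl.[Br-:7]`. In kind, the step is a substitution of halide by a pyridine-type ring nitrogen. N6 belongs to the six-membered ring that bears the chlorine and the thiophene ring with its aldehyde group. C4 is the methylene carbon of the bromoethane, bonded to Br7 and to the methyl group. On the product side N6 bears a formal positive charge and the ethyl group, and Br7 is bromide.

How high is the saddle point between these two sides? Does that height stay the same when the kind of energy changes? And from which zero is it to be read?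

Conventions for these notes, before any number: barriers start from the separated molecules, in gas-phase electronic energy, unless noted. Both geometries and energies were produced by a neural network potential named OrbMol v2. Bare electronic energy comes in here, and the saddle point stands at a barrier of 27.6 kcal/mol, in electronic energy, above the separated molecules. The path was traced from one initial conformer.

Now the next kind of energy on my list, free energy. The treatment of low modes after Grimme gives each vibration an entropy between that of a harmonic oscillator and that of a free rotor, closer to the rotor the softer the vibration, while zero-point energy and enthalpy stay harmonic. With that treatment the same saddle point carries a barrier of 40.6 kcal/mol, in free energy (low modes after Grimme, 1 atm and 298 K), above the separated molecules. The barrier from the separate molecules goes up by 13.0 kcal/mol as free energy takes the place of electronic energy.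

Now the zero. From where is the barrier counted: from the separate molecules, or from the pair that the two partners form? Back in electronic energy, the other reading puts the saddle point at a barrier of 35.7 kcal/mol, in electronic energy, above the partners' complex. The electronic barrier is 8.1 kcal/mol higher from the partners' complex than from the separated molecules. In free energy, the same reading comes to a barrier of 35.1 kcal/mol, in free energy, above the complex of both partners. The potential was built to copy ωB97M-V/def2-TZVPD.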